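`O=c1o[cH:4][cH:3][cH:8][cH:5]1.O=C[C:1](Cl)=[CH2:2]>>O=C[C@@:1]1(Cl)[C@@H:4]2OC(=O)[C@@H:5]([CH:8]=[CH:3]2)[CH2:2]1`

`O=c1o[cH:4][cH:3][cH:8][cH:5]1.CC[C:1](C=O)=[CH2:2]>>CC[C@:1]1(C=O)[C@@H:4]2OC(=O)[C@@H:5]([CH:8]=[CH:3]2)[CH2:2]1`

The pair shown is made of two reactions of a single class: from left to right as drawn, a Diels-Alder reaction of a 2-pyrone with an alkene each time.

Same in the chloro member and the ethyl member: the left-hand side holds the pyrone, a six-membered ring with its ring oxygen next to the lactone carbonyl carbon, drawn with double bonds C3-C4 and C5-C8. Beside it stands an alkene, C2-C1, whose C2 is a bare methylene end and whose C1 carries an aldehyde group. The right-hand side of each is one bicyclic molecule. Two bonds form, C5-C2 and C4-C1, and they close a new six-membered carbon ring through C1, C2, C5, C8, C3 and C4. No bond is gone outright. C2-C1 drops to a single bond, and C5-C8 and C3-C4 each drop to a single bond too. C8-C3 rises to a double bond, the one double bond in the new ring. The changed group is the second substituent on C1: a chlorine atom in the chloro member, an ethyl group in the ethyl member. On the left-hand side it stands directly on C1, an alkene carbon and an atom whose bonds change. On the right-hand side it is on that same C1, now a ring carbon bonded to C2 and C4, with the aldehyde group beside it.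

One definition serves both members: right-hand side less left-hand side, taken between the separate, relaxed molecules of the two sides; reactants and products keep their gas-phase structures, and the solvent model is applied to these in a single-point calculation; lower means further towards the negative; at 1.0 kcal/mol or less apart, two reaction energies are too close to call; only the medium changes; the reaction energies stay electronic and at B3LYP-D3(BJ)/def2-SVP.

In the gas phase the reaction energy of the chloro member is -23.3 kcal/mol and that of the ethyl member -20.6 kcal/mol; the two differ by 2.7 kcal/mol, with the chloro member the lower.

The chloro member's reaction energy in a conductor-like polarizable continuum model of acetonitrile amounts to -22.9 kcal/mol, the ethyl member's to -19.2 kcal/mol: the chloro member is lower in reaction energy by 3.7 kcal/mol.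

Run the ethyl member's reaction forwards and the chloro member's backwards, on paper: the energy of that exchange is the ethyl member's reaction energy less the chloro member's.

The step from the gas phase to the conductor-like model of acetonitrile changes the reaction energy of the chloro member by +0.4 kcal/mol and that of the ethyl member by +1.4 kcal/mol; the difference reads +2.7 kcal/mol in the gas phase and +3.7 kcal/mol in the conductor-like model of acetonitrile and so changes by 1.0 kcal/mol.

From 125 reactions of this class 178 pairs were formed and counted: by size, reaction energies shift by 1.0 kcal/mol in the median and differences change by 0.4 kcal/mol; eight in ten differences change by no more than 0.8 kcal/mol; of 124 pairs with a lower member in the gas phase, that member is still the lower in the conductor-like model of acetonitrile in 115, the other one in none, and the call is too close in 9; that count includes this pair.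

For a pair of the class that was not counted, take the difference in the conductor-like model of acetonitrile to be its value in the gas phase: within 0.8 kcal/mol of that value eight times out of ten; in 115 of the 124 ranked pairs the lower member stays the same; single reaction energies are shifted at least twice as much, 1.0 kcal/mol against 0.4 kcal/mol in the median; the accuracy of the continuum model is not what these counts test.

Held against that rule, this pair's difference changes by 1.0 kcal/mol, outside the rule's 0.8 kcal/mol; in the gas phase as in the conductor-like model of acetonitrile, the lower reaction energy belongs to the chloro member.

How often such an estimate holds was counted on some computed cases of the class; for further cases it may hold less often.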